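`C[C:4]#[N+:5][CH2-:8].O=[N+]([O-])/[CH:1]=[CH:2]/C1CC1>>C[C:4]1=[N:5][CH2:8][C@H:1]([N+](=O)[O-])[C@H:2]1C1CC1`

`C[C:4]#[N+:5][CH2-:8].CC/[CH:2]=[CH:1]/[N+](=O)[O-]>>CC[C@H:2]1[C:4](C)=[N:5][CH2:8][C@@H:1]1[N+](=O)[O-]`

Taken from left to right as drawn, the one reaction is a 1,3-dipolar cycloaddition of a nitrile ylide to an alkene and so is the other.

Only one thing differs between the two drawings: the group on C2 of the alkene, cyclopropyl in the cyclopropyl member and ethyl in the ethyl member. Left-hand side, in both members: two separate molecules. One is the nitrile ylide, a chain of C4, N5 and C8, with a methyl group on C4, a formal positive charge on N5 and a formal negative charge on C8, its methylene end. The other is the alkene, with C1 double-bonded to C2, a nitro group on C1 and the varied group on C2. Right-hand side, in both members: one molecule, a five-membered ring of C4, N5, C8, C1 and C2. Two bonds are new: C4-C2 and C8-C1. No pair of atoms bonded on the left is parted on the right. C2-C1 drops to a single bond, and the ylide's carbon-nitrogen triple bond is drawn as a ring double bond, with the nitrogen neutral. The varied group stands directly on C2 on both sides, on an atom whose bonds change. On the right, C2 is the ring atom between C1 and C4.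

The four numbers rest on the structures optimised at B3LYP-D3(BJ)/def2-SVP, on which the harmonic frequencies are computed at the same level; neither the level nor the medium changes: each number is a reaction energy at B3LYP-D3(BJ)/def2-SVP in the gas phase; for both members the reaction energy is taken between the separate, relaxed molecules of the two sides, right-hand side less left-hand side; which member has the lower, that is the more negative, reaction energy is said only for differences above 1.0 kcal/mol; in the zero-point-corrected energy each molecule's electronic energy is raised by the zero-point energy of its harmonic vibrations.

In electronic energy the cyclopropyl member shows a reaction energy of -70.4 kcal/mol, the ethyl member one of -72.2 kcal/mol; the difference comes to 1.8 kcal/mol, and the lower value belongs to the ethyl member.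

The cyclopropyl member has a reaction energy of -64.6 kcal/mol in the zero-point-corrected energy, the ethyl member one of -66.2 kcal/mol, so that the ethyl member lies 1.6 kcal/mol lower.

Subtracting the cyclopropyl member's reaction energy from the ethyl member's gives the energy of a formal exchange: the ethyl member's reaction forwards, the cyclopropyl member's backwards.

On going from electronic energy to the zero-point-corrected energy the reaction energy of the cyclopropyl member shifts by +5.8 kcal/mol, the one of the ethyl member by +6.0 kcal/mol; the difference was -1.8 kcal/mol and becomes -1.6 kcal/mol: a change of 0.2 kcal/mol.

In this class, where 149 pairs of 176 reactions are counted, signs aside, the median is 6.2 kcal/mol for a reaction energy's shift and 0.2 kcal/mol for a difference's change, and 0.5 kcal/mol bounds the change in eight pairs out of ten; a lower member can be named in electronic energy in 115 pairs: in the zero-point-corrected energy the same member is lower in 112, the other in none, and the call is too close in 3; that count includes this pair.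

On a further pair from this class, carry the difference in electronic energy over unchanged; eight times out of ten the difference in the zero-point-corrected energy lies within 0.5 kcal/mol of that; of the 115 ranked pairs the ranking survives in 112; single reaction energies are shifted at least twice as much, 6.2 kcal/mol against 0.2 kcal/mol in the median; the accuracy of the harmonic treatment is not what these counts test.

Carried over unchanged, this pair's difference would be off by 0.2 kcal/mol, within the 0.5 kcal/mol allowed; in electronic energy as in the zero-point-corrected energy, the lower reaction energy belongs to the ethyl member.

How often such an estimate holds was counted on some computed cases of the class; for further cases it may hold less often.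

The electronic reaction energies are better taken from ωB97M-V/def2-TZVP, which on the same geometries gives -78.0 kcal/mol for the cyclopropyl member and -79.1 kcal/mol for the ethyl member.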